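Begin with the bonds, and here is the step that holds them, a ruthenium hydride meeting a formyl azulene: `COC(=O)c1ccc2c(-c3ccccc3)cc([CH:1]=[O:2])c-2cc1.[RuH:5]<-1<-2<-3<-4<-56(<-[NH2:4]CC[N]6S(c6ccc(C)cc6)(=O)=O)<-[cH]6[c]5(C)[cH]4[c]1([cH]2[c]63C)C>>COC(=O)c1ccc2c(-c3ccccc3)cc([CH2:1][OH:2])c-2cc1.[Ru:5]<-1<-2<-3<-4<-56(<-[cH]7[c]5(C)[cH]1[c]2([cH]3[c]47C)C)[N](CC[NH:4]6)S(=O)(=O)c1ccc(cc1)C`. By the drawing, C1-H5 and O2-H4 form while Ru5-H5 and N4-H4 break. In kind, the step is a transfer of two hydrogens, one from ruthenium and one from nitrogen, to a carbonyl group.

Read the drawing from the moving atoms outward. H5 sits on Ru5 as a hydride, and H4 sits on N4, the amine nitrogen. C1 and O2 make up the formyl group on the five-membered ring of the azulene, a ring that also carries a phenyl group, while a methyl ester sits on the seven-membered ring. On the far side of the step, that formyl group has become a primary alcohol. The energies and geometries are those of OrbMol v2, a neural network potential.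

What else sits on the metal? The ligands of Ru5 at the start include mesitylene and a tosylated ethylenediamine. Look at the chelate: Ru5, N4, the two carbons of the bridge and the sulfonylated nitrogen make a five-membered ring.

Now for what the drawing leaves open. Do the partners start apart? At the start and at the end the two molecules form one complex. Do both hydrogens travel in one go, or does the hydride leave first? A stop on the way, at an ion pair in which only the hydride has moved, is not ruled out by this method, and it would mean a second saddle point. And the shape of the starting and final forms? Bond lengths at the start and the end are left out, as too few were checked.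

Turn to the saddle point. Where does each hydrogen stand there? The hydride still bridges metal and carbon at the transition state, nearer to carbon, while the proton is on the move. Follow the hydride first. Ru5-H5 comes to 1.81 Å at the top of the barrier, while at the top of the barrier C1-H5 comes to 1.25 Å. What path does it take? At the top of the barrier the angle Ru5-H5-C1 comes to 143°. Now follow the proton. At the top of the barrier N4-H4 comes to 1.23 Å, and O2-H4 is 1.28 Å at the top of the barrier. And its path? The angle N4-H4-O2 measures 164° at the top of the barrier. What has become of the carbonyl? O2-C1 is 1.32 Å at the top of the barrier. Does N4 stay on the metal? Ru5-N4 reads 2.08 Å at the top of the barrier.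

OrbMol v2 was fitted to ωB97M-V/def2-TZVPD; a small network trained at this level on like steps corrected its electronic energies. Now you can read the energies. Barriers count from the starting form, in gas-phase electronic energy. You face a 19.3 kcal/mol barrier. The barrier counts from one arrangement and conformer of the partners, and a lower one is not ruled out. How does the step finish? The step ends 8.1 kcal/mol above its start. The alcohol complex then sits behind a return barrier of 11.2 kcal/mol. What do these energies leave aside? The electronic energies hold no zero-point energy, and a hydrogen moves in this step.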